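Which bonds change in `FC(F)[C:4]#[N+:1][S-:2].C[C:5](c1c(F)c(F)c(F)c(F)c1F)=[O:7]>>C[C@:5]1(c2c(F)c(F)c(F)c(F)c2F)[C:4](C(F)F)=[N:1][S:2][O:7]1`, how far does its barrier depend on the calculation, and does this step go with its class?

Two bonds have to be made, C4-C5 and S2-O7. C4-N1 is drawn triple on the left and double on the right, and C5-O7 drops to a single bond.

As drawn, from left to right, this step is a 1,3-dipolar cycloaddition of a nitrile sulfide to a carbonyl group.

This way round is one of two ways in which these two partners could add; calculation alone does not settle which way such partners take in an experiment.

Take the left-hand molecule first. It is a chain of three atoms. C4 carries a difluoromethyl group and is triply bonded to N1, N1 has a formal positive charge, and S2, bonded to N1, is the end of the chain and has a formal negative charge. The other molecule is a ketone: C5 carries a methyl group and a pentafluorophenyl group and is doubly bonded to O7. C4 and S2 are the two ends of the chain, and C5 and O7 are the two atoms of the carbonyl group, so each end of the chain finds its own partner: the carbon end meets the carbonyl carbon, and the sulfur end meets the carbonyl oxygen.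

The product has a new five-membered ring, made up of C4, N1, S2, O7 and C5, and both formal charges are gone. C5 now bears the methyl group, the pentafluorophenyl group, C4 and O7, and S2 links N1 to O7.

The geometries come from B3LYP-D3(BJ)/def2-SVP; the barriers, electronic energies in the gas phase, count from the separated molecules.

Between B3LYP-D3(BJ)/def2-SVP and B3LYP-D3(BJ)/def2-TZVP this step's barrier moves by +5.0 kcal/mol: from 10.5 kcal/mol to 15.5 kcal/mol.

In its class the 52 steps computed alike have a median move of +3.3 kcal/mol; eight of ten moves range from +2.4 kcal/mol to +4.2 kcal/mol: this step lies over the upper end of that span.

Take what B3LYP-D3(BJ)/def2-SVP gives for the barrier of a next step computed alike, add the class's median, and the result estimates the B3LYP-D3(BJ)/def2-TZVP barrier within an allowance of 0.9 kcal/mol: among the steps counted the allowance covered eight of ten or more.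

Before anything is added, this step's two barriers stand 5.0 kcal/mol apart; with the median added the sum reads 13.8 kcal/mol and misses by 1.7 kcal/mol: outside the allowance.

The 52 steps counted do not include this step.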